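`C[C:1](/[C:9](N)=[C:7](\C)N)=[C:4](\C)N`

The ring of atoms in which the bonds change at the saddle point of this step has four members, C1, C9, C7 and C4, in the reaction `C[C:1](/[C:9](N)=[C:7](\C)N)=[C:4](\C)N>>C[C:1]1=[C:9](N)[C:7](C)(N)[C:4]1(C)N`. The reactant is an open chain of these four carbons with two double bonds, one between C1 and C4 and the other between C9 and C7, and a single bond between C1 and C9. C1 bears a methyl group and C9 an amino group, while C4 and C7 each bear a methyl and an amino group. C4 and C7 are the ends of the chain, and joining them closes a four-membered ring. C7-C4 is the new bond. C9-C7 drops to a single bond, C1-C4 drops to a single bond, and C9-C1 rises to a double bond. Each substituent stays on its carbon.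

The saddle point and the minima on both sides were optimised at B3LYP-D3(BJ)/def2-SVP in the gas phase; every other level is a single point on those structures. How high is the barrier to this ring closure, and how far does that number differ from level to level? What follows is electronic energy at B3LYP-D3(BJ)/def2-SVP in the gas phase wherever nothing else is named, with each barrier counted from the minimum at the reactant end of the path.

The first single point keeps the basis set of the geometry's own level, and there, going from B3LYP-D3(BJ)/def2-SVP to B3LYP/def2-SVP//B3LYP-D3(BJ)/def2-SVP, in electronic energy in the gas phase, moves the barrier, counted from the minimum at the reactant end of the path, by 0.8 kcal/mol, which counts as about the same. The remaining two single points use another basis set. For the first of these, going from B3LYP-D3(BJ)/def2-SVP to M06-2X/def2-TZVP//B3LYP-D3(BJ)/def2-SVP, in electronic energy in the gas phase, raises the barrier, counted from the minimum at the reactant end of the path, by 3.3 kcal/mol. For the last, going from B3LYP-D3(BJ)/def2-SVP to ωB97M-V/def2-TZVP//B3LYP-D3(BJ)/def2-SVP, in electronic energy in the gas phase, raises the barrier, counted from the minimum at the reactant end of the path, by 2.0 kcal/mol. The barriers themselves come next, in the same order of levels. Keeping the structures of the saddle point and of the minima on both sides as B3LYP-D3(BJ)/def2-SVP gave them, the barrier in electronic energy above the minimum at the reactant end of the path in the gas phase is 42.0 kcal/mol at B3LYP-D3(BJ)/def2-SVP, 42.8 kcal/mol at B3LYP/def2-SVP, 45.3 kcal/mol at M06-2X/def2-TZVP and 44.0 kcal/mol at ωB97M-V/def2-TZVP.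

What separates the open chain from the four-membered ring in energy? For the geometry's own level, the calculation gives a reaction energy of 12.0 kcal/mol in electronic energy between the minima at the two ends of the path at B3LYP-D3(BJ)/def2-SVP in the gas phase. The single point that keeps the basis set yields a reaction energy of 12.5 kcal/mol in electronic energy between the minima at the two ends of the path at B3LYP/def2-SVP//B3LYP-D3(BJ)/def2-SVP in the gas phase. Next in the order comes a reaction energy of 10.8 kcal/mol in electronic energy between the minima at the two ends of the path at M06-2X/def2-TZVP//B3LYP-D3(BJ)/def2-SVP in the gas phase. The last single point yields a reaction energy of 8.3 kcal/mol in electronic energy between the minima at the two ends of the path at ωB97M-V/def2-TZVP//B3LYP-D3(BJ)/def2-SVP in the gas phase.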